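`C[CH:7]=[CH2:6].C=[N:8][CH:5](ON)[OH:2]`

Bonds in play: C6-H2 forms and C7-N8 forms, while H2-O2 breaks and N8-C5 breaks. That makes two bonds made and two bonds broken in the same step. The whole reaction as drawn is `C[CH:7]=[CH2:6].C=[N:8][CH:5](ON)[OH:2]>>C=[N:8][CH:7](C)[CH3:6].NO[CH:5]=[O:2]`.

Reading the structures. The alkene `C[CH:7]=[CH2:6]` has a methylene end, C6, and an inner carbon, C7, that bears the methyl group. The other molecule, `C=[N:8][CH:5](ON)[OH:2]`, has one carbon, C5, that holds three heteroatom groups: the hydroxyl group with O2 and H2, the imine nitrogen N8, and the aminooxy group. The hydroxyl hydrogen H2 goes to C6, and N8 leaves C5 for C7. C7-C6 drops to a single bond. C5-O2 rises to a double bond. What is left of the second molecule is the formyl compound `NOC=O`, and the alkene ends up as an isopropyl group on the imine nitrogen, `C=NC(C)C`.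

Tracing the reacting atoms round at the saddle point: H2, O2, C5, N8, C7, C6 and back to H2. That is a ring of six atoms.

All geometries, the saddle point and the minima on both sides, were optimised at B3LYP-D3(BJ)/def2-SVP. The other two levels are single points on those geometries.

Questions for myself. How high is the barrier at the geometry's own level? What do the two other levels give for it? What does each give for the reaction energy? By how much does each barrier differ from the one at the geometry's own level?

Convention for these notes: unless something else is named, an energy here is an electronic energy at B3LYP-D3(BJ)/def2-SVP in the gas phase, and a barrier is counted from the separated molecules.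

Barriers come up at once. On the geometries optimised at B3LYP-D3(BJ)/def2-SVP, the saddle point's and those of the minima on both sides, the barrier in electronic energy above the separated molecules in the gas phase comes to 32.0 kcal/mol at B3LYP-D3(BJ)/def2-SVP, 41.4 kcal/mol at M06-2X/def2-TZVP and 40.6 kcal/mol at ωB97M-V/def2-TZVP.

Now the reaction energies, same order of levels. The geometry's own level has a -22.1 kcal/mol reaction energy in electronic energy between the separate, relaxed molecules of the two sides at B3LYP-D3(BJ)/def2-SVP in the gas phase. Next in line stands a -18.6 kcal/mol reaction energy in electronic energy between the separate, relaxed molecules of the two sides at M06-2X/def2-TZVP//B3LYP-D3(BJ)/def2-SVP in the gas phase. The third entry is a -20.2 kcal/mol reaction energy in electronic energy between the separate, relaxed molecules of the two sides at ωB97M-V/def2-TZVP//B3LYP-D3(BJ)/def2-SVP in the gas phase.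

Finally the shifts in the barrier against the geometry's own level. In electronic energy in the gas phase, the change from B3LYP-D3(BJ)/def2-SVP to M06-2X/def2-TZVP//B3LYP-D3(BJ)/def2-SVP raises the barrier, counted from the separated molecules, by 9.4 kcal/mol. In electronic energy in the gas phase, the change from B3LYP-D3(BJ)/def2-SVP to ωB97M-V/def2-TZVP//B3LYP-D3(BJ)/def2-SVP raises the barrier, counted from the separated molecules, by 8.6 kcal/mol.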